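The bonds to be made and broken can be read from the reaction as drawn: `[N-:2]=[N+:3]=[O:6].Clc1ccc(C[C:8]#[CH:1])cc1>>Clc1ccc(C[c:8]2[n:2][n:3][o:6][cH:1]2)cc1`. As drawn, from left to right, this step is a 1,3-dipolar cycloaddition of nitrous oxide to an alkyne. Two bonds form, O6-C1 and N2-C8, and no bond is drawn as breaking. Nitrous oxide is a chain of three atoms with N3 in the middle, a formal negative charge on N2, a formal positive charge on N3, and double bonds O6-N3 and N3-N2. The other molecule is a terminal alkyne whose triple bond joins C1 and C8. C1 carries one hydrogen, and C8 carries a methylene group that links it to a benzene ring with chlorine in the para position. At the saddle point the reacting atoms form a ring of five atoms. The product carries no formal charge, and its five-membered ring holds one oxygen, two nitrogens and two carbons. C1-C8, a triple bond in the alkyne, becomes a ring bond, and O6-N3 and N3-N2, each double in nitrous oxide, become ring bonds as well. The level is B3LYP-D3(BJ)/def2-SVP throughout, and the kind of energy is electronic; barriers are heights above the separated molecules; every structure stays as optimised in the gas phase; a solvent model changes the energy alone. For this step the calculation gives a barrier of 23.6 kcal/mol in the gas phase and of 24.4 kcal/mol in a conductor-like polarizable continuum model of toluene, a shift of +0.8 kcal/mol with the change of medium. Taking the 99 counted steps of the class together, the median shift of the barrier is +1.0 kcal/mol; eight of ten lie between +0.8 kcal/mol and +1.3 kcal/mol; this step is one of the counted; it lies at the lower edge of that span. With a further step of the class in view, the barrier in the conductor-like model of toluene is estimated as the one in the gas phase plus 1.0 kcal/mol; that estimate has a margin of 0.3 kcal/mol, the span's greatest distance from the median; the margin is on the shift alone, not on how true the continuum model is. Worked through for this step, 23.6 kcal/mol plus 1.0 kcal/mol equals 24.6 kcal/mol; computed in the conductor-like model of toluene, the barrier is 24.4 kcal/mol, and that leaves 0.2 kcal/mol, inside the margin; had nothing been added, 0.8 kcal/mol would lie between the two.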